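On seeing `c1ccc(-[c:5]2[cH:9][cH:6]o[cH:2]2)cc1.FC(F)[CH:1]=[O:3]>>FC(F)[C@@H:1]1[C@@H:2]2O[C@@H:6]([CH:9]=[C:5]2c2ccccc2)[O:3]1`, the forecaster thought both partners reluctant. As drawn, from left to right, this step is a hetero-Diels-Alder reaction of a diene with a heterodienophile. Partner A is `c1ccc(-[c:5]2[cH:9][cH:6]o[cH:2]2)cc1`, which bears C2, C5, C6 and C9, and partner B is `[O:3]=[CH:1]C(F)F`, which bears C1 and O3. What has to change can be read from the drawing: two bonds form, C2-C1 and C6-O3, C5-C9 gains double-bond character, and C2-C5, C9-C6 and C1-O3 each drops to a single bond. The phenyl group stands on C5 and the difluoromethyl group on C1.

The forecaster reasoned that the furan ring would have to surrender its stabilisation and that a simple aldehyde carbonyl should be a poor partner for it. The difluoromethyl group should help by making C1 electrophilic, and the phenyl group should help the ring to act as a donor. Even so, the forecaster expected the lost ring stabilisation and the entropy cost of uniting two molecules to outweigh that help. The forecaster argued that the ring should attack C1 at its large acceptor orbital. So C2-C1 should be clearly the shorter forming bond at the transition state, with C6-O3 still long. It reasoned that the ring should have to distort before bonding pays off, and that the transition state should therefore lie midway.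

What must be established before anything else? Whether one saddle point carries the whole change. The path has a single stage, and the saddle point has a single imaginary frequency of 405i cm-1. How is the motion across it shared between the forming bonds? C2-C1 makes up 53% of the stretching of the two forming bonds in the imaginary mode, and C6-O3 makes up 47% of the stretching of the two forming bonds in the imaginary mode.

What is the length of the carbon-carbon bond at that point? The optimised structure has C2-C1 at 1.82 Å at the transition state. The forecast of 2.05 Å for C2-C1 is 0.23 Å longer than the calculated value. And the carbon-oxygen bond? The calculation has C6-O3 at 2.10 Å, and the forecast of 2.45 Å for C6-O3 is 0.35 Å longer than the calculated value. For scale, the path closes with C2-C1 at 1.57 Å at the product end of the path and C6-O3 at 1.46 Å.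

A length is one measure, and a second one has to be defined. By bond order is meant the Wiberg bond order in the IAO basis, by charge the IAO charge, at B3LYP-D3(BJ)/def2-SVP. What, then, do the forming bonds carry? The saddle point has a bond order of 0.62 for C2-C1 at the transition state and a bond order of 0.32 for C6-O3. In the ring the same structure has a bond order of 1.51 for C5-C9, a bond order of 1.14 for C2-C5 and a bond order of 1.29 for C9-C6. The carbonyl has a bond order of 1.34 for C1-O3. How far along does that put the new bonds? C2-C1 has made 65% of its change in bond order, and C6-O3 has made 36% of its change in bond order. On average the two forming bonds stand at 50% of their change in bond order. The blind forecast that the transition state would be central holds: the transition state is central.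

Has charge moved between the partners at that point? Partner A has given up 0.35 e of charge at the transition state, and partner B has taken up 0.35 e of charge at the transition state. The atoms of the carbon-oxygen bond need a look of their own. For C6 the calculation has 0.04 e on C6 at the reactant end of the path and 0.17 e on C6 at the transition state. For O3 it has -0.35 e on O3 at the reactant end of the path and -0.50 e on O3 at the transition state.

That leaves the energies. Energies are given in free energy (low modes after Grimme, 1 M) at ωB97M-V/def2-TZVP//B3LYP-D3(BJ)/def2-SVP in the gas phase and a barrier is counted from the separated molecules, unless something else is named. What separates the two sides of the step? The calculation arrives at a reaction energy that comes to 9.0 kcal/mol between the separate, relaxed molecules of the two sides, in free energy (low modes after Grimme, 1 M) at ωB97M-V/def2-TZVP//B3LYP-D3(BJ)/def2-SVP in the gas phase. What does it take to bring the partners to the geometry of the saddle point? The 26.3 kcal/mol of electronic energy to distort partner A, the 20.9 kcal/mol of electronic energy to distort partner B and the electronic interaction energy of -35.3 kcal/mol between them add up to the barrier of 11.9 kcal/mol in electronic energy above the separated molecules at B3LYP-D3(BJ)/def2-SVP in the gas phase. What happens with a continuum medium in place of the gas phase? Going from the gas phase to the SMD (solvation model based on density) continuum model of acetonitrile at B3LYP-D3(BJ)/def2-SVP, in electronic energy, lowers the barrier, counted from the separated molecules, by 1.5 kcal/mol. For the other medium, going from the gas phase to the SMD (solvation model based on density) continuum model of toluene at B3LYP-D3(BJ)/def2-SVP, in electronic energy, moves the barrier, counted from the separated molecules, by 0.7 kcal/mol: the two values count as about the same. And how firm is the height of the climb across methods? On the geometries optimised at B3LYP-D3(BJ)/def2-SVP, the saddle point's and those of the minima on both sides, the barrier in free energy (low modes after Grimme, 1 M) above the separated molecules in the gas phase comes to 26.4 kcal/mol at B3LYP-D3(BJ)/def2-SVP, 22.8 kcal/mol at PBE0-D3(BJ)/def2-SVP, 25.7 kcal/mol at PBE0-D3(BJ)/def2-TZVP, 29.7 kcal/mol at ωB97X-D/6-311+G(d,p) and 29.3 kcal/mol at ωB97M-V/def2-TZVP. The blind forecast of 28.0 kcal/mol for the barrier in free energy (low modes after Grimme, 1 M) above the separated molecules at ωB97M-V/def2-TZVP//B3LYP-D3(BJ)/def2-SVP in the gas phase lies 1.3 kcal/mol under the calculated value and counts as a hit.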